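`C1CO[B:6]([CH2:1][C:2]#[CH:3])O1.Fc1cc(F)cc([CH:4]=[O:9])c1`

How does this boron compound hand its carbon chain to the aldehyde, and what does the path look like from start to finish?

Start with the ring of six atoms in which the bonds change: go from B6 to C1, C2 and C3, then across to C4, on to O9 and back to B6. Here is the step as drawn: `C1CO[B:6]([CH2:1][C:2]#[CH:3])O1.Fc1cc(F)cc([CH:4]=[O:9])c1>>Fc1cc(F)cc([C@H:4]([CH:3]=[C:2]=[CH2:1])[O:9][B:6]2OCCO2)c1`. The step drawn here, read from left to right, is a propargylboration of an aldehyde, in which the far end of the triple bond takes the carbonyl carbon over a ring of six.

Let us read the structures slowly. On the left, B6 belongs to a ring with two oxygens and carries C1, a methylene carbon. C1 is joined to C2, and C2 and C3 share the triple bond, with C3 as the terminal carbon. C4 is the aldehyde carbon, joined to a benzene ring with two fluorines, and O9 is its oxygen. On the right, C4 carries four different groups: a hydrogen, the fluorinated ring, O9 and C3. B6 keeps its two ring oxygens and now holds O9. So C3-C4 forms, B6-O9 forms and C1-B6 breaks. Along the chain, C2-C1 rises to a double bond and C3-C2 drops to a double bond, while O9-C4 drops to a single bond.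

The drawing leaves two matters open: where the transition state lies, and whether the bonds change together. We take each one as we reach it on the path.

Two conventions hold for this walk. Unless something else is named, an energy here is an electronic energy at B3LYP-D3(BJ)/def2-SVP in the gas phase and a barrier is counted from the complex of the two partners. Bond orders are Wiberg bond orders in the IAO basis.

Keep your eye on C3-C4, B6-O9 and C1-B6: in the calculation, the point at 49% of the stretch of the path in which the bonds change has an electronic energy at B3LYP-D3(BJ)/def2-SVP in the gas phase of 14.5 kcal/mol above the complex of the two partners, with 2.38 Å for C3-C4 (bond order 0.18), 1.59 Å for B6-O9 (0.65), 1.70 Å for C1-B6 (0.73).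

Where does the transition state lie? The transition state lies at 58% of the stretch of the path in which the bonds change.

How high is it? The climb to that point comes out as a 15.3 kcal/mol barrier above the complex of the two partners, in electronic energy at B3LYP-D3(BJ)/def2-SVP in the gas phase. Beside it stands a 19.0 kcal/mol barrier above the complex of the two partners, in electronic energy at ωB97M-V/def2-TZVP//B3LYP-D3(BJ)/def2-SVP in the gas phase.

Which of the new bonds, B6-O9 or C3-C4, has come further at the transition state? At the transition state, B6-O9 is further along than C3-C4.

Do B6-O9 and C1-B6 change together, or one after the other? Along the path C1-B6 lags behind B6-O9. The path runs in one stage.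

Now read C3-C4 and C1-B6 once more: the point at 75% of the stretch of the path in which the bonds change has an electronic energy at B3LYP-D3(BJ)/def2-SVP in the gas phase of 5.9 kcal/mol above the complex of the two partners, with 1.80 Å for C3-C4 (bond order 0.71), 1.43 Å for B6-O9 (0.94), 1.96 Å for C1-B6 (0.36).

Note that the point at 75% of that stretch is not the path's end: its energy stands 37.0 kcal/mol above the minimum at the product end of the path. The whole step carries a -31.1 kcal/mol reaction energy between the minima at the two ends of the path, in electronic energy at B3LYP-D3(BJ)/def2-SVP in the gas phase.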